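`CSc1ccc([N:4]=[N+:7]=[N-:5])cc1.O=C[CH:2]=[CH2:6]`

The ring in which the bonds change holds five atoms, N4, N7 and N5 of the azide and C2 and C6 of the alkene, and the step reads `CSc1ccc([N:4]=[N+:7]=[N-:5])cc1.O=C[CH:2]=[CH2:6]>>CSc1ccc([N:4]2[N:7]=[N:5][C@H:2](C=O)[CH2:6]2)cc1`. As drawn, from left to right, this step is a 1,3-dipolar cycloaddition of an azide to an alkene. N4 carries the aromatic ring, which has its methylthio group in the opposite position, and C2 carries the carbonyl group, while C6 is the methylene end of the double bond. Reading the drawing across the arrow, N4-C6 forms and N5-C2 forms, N4-N7 drops to a single bond, and C6-C2 drops to a single bond. The plus and minus charges drawn on N7 and N5 are gone in the product, and C2 has become a stereocentre. The transition state is s-cis: the carbonyl group on C2 has its oxygen on the same side of its bond to C2 as the double bond C6-C2.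

All of this concerns one saddle point, yet its barrier can be quoted in several ways. How high does it stand, and above what? Does the figure stay put when the method for the energy changes and the geometries stay fixed?

What follows is electronic energy at ωB97M-V/def2-TZVP on geometries from B3LYP-D3(BJ)/def2-SVP in the gas phase wherever nothing else is named, with each barrier counted from the separated molecules. The calculation finds a barrier of 16.3 kcal/mol in electronic energy above the separated molecules at ωB97M-V/def2-TZVP//B3LYP-D3(BJ)/def2-SVP in the gas phase for this saddle point. The two partners also meet in a complex, the minimum at the reactant end of the path, and that minimum is a starting point of its own. Taken from that minimum, the same saddle point has a barrier of 19.7 kcal/mol in electronic energy above the complex of the two partners at ωB97M-V/def2-TZVP//B3LYP-D3(BJ)/def2-SVP in the gas phase. How far apart do the two zeros lie? Counted from the complex of the two partners the barrier in electronic energy at B3LYP-D3(BJ)/def2-SVP in the gas phase is 5.8 kcal/mol higher than counted from the separated molecules. Keep basis-set superposition in mind: with a double-zeta basis, partners that sit close use each other's basis functions, so the complex and the saddle point both come out a few kcal/mol too low relative to the separated molecules.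

What of the level of theory? The structures now stay as they are, and only the method for the energy changes. Side by side, with the saddle point and the minima on both sides kept as optimised at B3LYP-D3(BJ)/def2-SVP, the barrier in electronic energy above the separated molecules in the gas phase comes to 10.5 kcal/mol at B3LYP-D3(BJ)/def2-SVP, 14.5 kcal/mol at B3LYP-D3(BJ)/def2-TZVP, 18.6 kcal/mol at M06-2X/def2-TZVP, 18.5 kcal/mol at ωB97X-D/def2-TZVP and 16.3 kcal/mol at ωB97M-V/def2-TZVP. Each of these can also be read as a shift against the level of the geometries. Keeping the functional, in electronic energy in the gas phase, the change from B3LYP-D3(BJ)/def2-SVP to B3LYP-D3(BJ)/def2-TZVP//B3LYP-D3(BJ)/def2-SVP raises the barrier, counted from the separated molecules, by 4.0 kcal/mol. A change of functional and basis set brings a further pair of shifts. For the first of the pair, in electronic energy in the gas phase, the change from B3LYP-D3(BJ)/def2-SVP to M06-2X/def2-TZVP//B3LYP-D3(BJ)/def2-SVP raises the barrier, counted from the separated molecules, by 8.1 kcal/mol. For the second, in electronic energy in the gas phase, the change from B3LYP-D3(BJ)/def2-SVP to ωB97X-D/def2-TZVP//B3LYP-D3(BJ)/def2-SVP raises the barrier, counted from the separated molecules, by 8.0 kcal/mol.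

Where does the step lead? The path ends at the closed ring of `CSc1ccc(N2C[C@@H](C=O)N=N2)cc1`. The step has a -19.3 kcal/mol reaction energy in electronic energy between the minima at the two ends of the path at B3LYP-D3(BJ)/def2-SVP in the gas phase. The same path has a -24.4 kcal/mol reaction energy in electronic energy between the minima at the two ends of the path at ωB97M-V/def2-TZVP//B3LYP-D3(BJ)/def2-SVP in the gas phase.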